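`[BH3-:4][NH3+:7].FC(F)(F)/[N:5]=[CH:2]/c1ccccc1`

A phenyl ring stands on C2 and a trifluoromethyl group on N5 of the imine in the reaction as drawn: `[BH3-:4][NH3+:7].FC(F)(F)/[N:5]=[CH:2]/c1ccccc1>>[BH2:4][NH2:7].FC(F)(F)[NH:5][CH2:2]c1ccccc1`. The step drawn here, read from left to right, is a transfer of two hydrogens from an amine borane to an imine. The imine `FC(F)(F)/[N:5]=[CH:2]/c1ccccc1` has a double bond between C2 and N5, drawn E, with one hydrogen on C2 and none on N5. The amine borane `[BH3-:4][NH3+:7]` is a neutral molecule, drawn with a formal negative charge on B4, a formal positive charge on N7 and three hydrogens on each of these two atoms. H4 is one of the hydrogens on B4, and H7 is one of those on N7. These two formal charges are the only ones in the drawing, on either side. The product side holds `[BH2:4][NH2:7]` and `FC(F)(F)[NH:5][CH2:2]c1ccccc1`. In `[BH2:4][NH2:7]`, B4 and N7 carry two hydrogens each. In the amine `FC(F)(F)[NH:5][CH2:2]c1ccccc1`, N5 carries one hydrogen, the former H7, and C2 is a methylene carbon, carrying the former H4 beside its original hydrogen. Two bonds are new on the product side, H7-N5 and H4-C2. Two bonds are gone, H7-N7 and B4-H4. H7 is thus bonded to nitrogen on both sides of the step, whereas H4 is bonded to boron on the left and to carbon on the right. C2-N5 drops to a single bond. Everything here is at B3LYP-D3(BJ)/def2-SVP in the gas phase, the geometries and harmonic frequencies too; both reaction energies are taken between the separate, relaxed molecules of the two sides, the reactant side's energy being taken off the product side's; throughout this class two molecules become two others; 298.15 K, every species an ideal gas at 1 atm. In electronic energy the reaction energy is -27.8 kcal/mol, in free energy -27.0 kcal/mol: this step's correction comes to +0.8 kcal/mol. The correction splits into +1.3 kcal/mol from zero-point energy and thermal enthalpy and -0.5 kcal/mol from the entropy term. Whatever the class, over 2,071 computed steps in which two molecules become two others, the largest with 23 non-hydrogen atoms, the corrections have their median at +1.9 kcal/mol; +0.1 kcal/mol to +3.7 kcal/mol holds four in five; where no class is known, add 1.9 kcal/mol to the electronic reaction energy and keep a margin of 1.8 kcal/mol. A step run backwards has the opposite correction, though, so that estimate holds only for steps like those counted. In this class by itself 127 steps are counted: a median correction of +1.8 kcal/mol, with four in five from +1.1 kcal/mol to +2.8 kcal/mol; this step lies under that range. To estimate the reaction energy in free energy of a further step of this class, add 1.8 kcal/mol to its electronic reaction energy and allow 1.0 kcal/mol, as far as that range reaches from the median; both margins are on the correction between the two kinds of energy, neither on the level's own error. This step by the coarser rule: -25.9 kcal/mol, against -27.0 kcal/mol from the calculation, a gap of 1.1 kcal/mol, inside that rule's margin of 1.8 kcal/mol. The class's rule on this step: -27.8 kcal/mol plus 1.8 kcal/mol gives -26.0 kcal/mol, 1.0 kcal/mol from the computed -27.0 kcal/mol, inside the class's margin of 1.0 kcal/mol; of the two the class's rule lands nearer; since the class's margin is the longer side of the class's range, a step beyond the end nearer the median can still lie inside that margin.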